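The bonds to be made and broken are read from the reaction `O=[N+]([O-])[C@H:4]1[CH:5]=[N:2][CH2:9]1>>O=[N+]([O-])/[CH:4]=[CH:5]\[N:2]=[CH2:9]`. C4-C9 breaks. C4-C5 rises to a double bond and N2-C9 rises to a double bond, while C5-N2 drops to a single bond. The reactant is a four-membered ring bearing a nitro group. The nitro group stands on C4, and in the product the open chain runs from C4 through C5 and N2 to the methylene end C9. The step drawn here, read from left to right, is a four-electron ring opening of a 1-azetine.

How high is the saddle point between these two structures? Is that height one number, or does it move with the kind of energy, with the level of theory and with the medium? And where does the open chain lie relative to the ring?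

What follows is electronic energy at ωB97M-V/def2-TZVP on geometries from B3LYP-D3(BJ)/def2-SVP in the gas phase wherever nothing else is named, with each barrier counted from the reactant at its lowest located minimum. On this footing the ring opening has a barrier of 39.6 kcal/mol in electronic energy above the reactant at its lowest located minimum at ωB97M-V/def2-TZVP//B3LYP-D3(BJ)/def2-SVP in the gas phase.

Zero-point energy enters next, and the step then shows a barrier of 38.0 kcal/mol in electronic energy with zero-point energy above the reactant at its lowest located minimum at ωB97M-V/def2-TZVP//B3LYP-D3(BJ)/def2-SVP in the gas phase. Thermal terms come after it, and the calculation places a barrier of 37.8 kcal/mol in enthalpy above the reactant at its lowest located minimum at ωB97M-V/def2-TZVP//B3LYP-D3(BJ)/def2-SVP in the gas phase. The free energy of activation is the difference in Gibbs free energy between the transition state and the reactant, the quantity that enters the rate constant in transition-state theory. The harmonic treatment gives a barrier of 38.5 kcal/mol in free energy (harmonic, 1 atm) above the reactant at its lowest located minimum at ωB97M-V/def2-TZVP//B3LYP-D3(BJ)/def2-SVP in the gas phase. A separate treatment of the low modes brings a barrier of 38.2 kcal/mol in free energy (low modes after Grimme, 1 atm) above the reactant at its lowest located minimum at ωB97M-V/def2-TZVP//B3LYP-D3(BJ)/def2-SVP in the gas phase. The standard state comes last: the harmonic treatment shows a barrier of 38.5 kcal/mol in free energy (harmonic, 1 M) above the reactant at its lowest located minimum at ωB97M-V/def2-TZVP//B3LYP-D3(BJ)/def2-SVP in the gas phase, and the treatment of the low modes shows a barrier of 38.2 kcal/mol in free energy (low modes after Grimme, 1 M) above the reactant at its lowest located minimum at ωB97M-V/def2-TZVP//B3LYP-D3(BJ)/def2-SVP in the gas phase.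

The same sequence of corrections exists for the method that produced the geometries. There, going from electronic energy to electronic energy with zero-point energy at B3LYP-D3(BJ)/def2-SVP in the gas phase lowers the barrier, counted from the reactant at its lowest located minimum, by 1.7 kcal/mol, and going from electronic energy to enthalpy at B3LYP-D3(BJ)/def2-SVP in the gas phase lowers the barrier, counted from the reactant at its lowest located minimum, by 1.8 kcal/mol. For the free energy, going from electronic energy to free energy (harmonic, 1 atm) at B3LYP-D3(BJ)/def2-SVP in the gas phase lowers the barrier, counted from the reactant at its lowest located minimum, by 1.1 kcal/mol, and going from electronic energy to free energy (low modes after Grimme, 1 atm) at B3LYP-D3(BJ)/def2-SVP in the gas phase lowers the barrier, counted from the reactant at its lowest located minimum, by 1.4 kcal/mol.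

The structures now stay as they are, and only the method that evaluates their energy changes. Keeping the structures of the saddle point and of the minima on both sides as B3LYP-D3(BJ)/def2-SVP gave them, the barrier in electronic energy above the reactant at its lowest located minimum in the gas phase is 35.1 kcal/mol at B3LYP-D3(BJ)/def2-SVP, 40.0 kcal/mol at M06-2X/6-31G(d), 37.8 kcal/mol at PBE0-D3(BJ)/def2-TZVP, 41.3 kcal/mol at ωB97X-D/def2-SVP and 39.6 kcal/mol at ωB97M-V/def2-TZVP. Taken one at a time, set against B3LYP-D3(BJ)/def2-SVP, M06-2X/6-31G(d)//B3LYP-D3(BJ)/def2-SVP raises the barrier, counted from the reactant at its lowest located minimum, by 4.9 kcal/mol, both in electronic energy in the gas phase. In the same comparison, set against B3LYP-D3(BJ)/def2-SVP, PBE0-D3(BJ)/def2-TZVP//B3LYP-D3(BJ)/def2-SVP raises the barrier, counted from the reactant at its lowest located minimum, by 2.7 kcal/mol, both in electronic energy in the gas phase. The third comparison runs the same way: set against B3LYP-D3(BJ)/def2-SVP, ωB97X-D/def2-SVP//B3LYP-D3(BJ)/def2-SVP raises the barrier, counted from the reactant at its lowest located minimum, by 6.3 kcal/mol, both in electronic energy in the gas phase.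

The medium is the final setting to vary, with two continuum models for each of two solvents. Going from the gas phase to a conductor-like polarizable continuum model of acetonitrile at B3LYP-D3(BJ)/def2-SVP, in electronic energy, moves the barrier, counted from the reactant at its lowest located minimum, by 0.6 kcal/mol, which counts as about the same. With the second model, going from the gas phase to the SMD (solvation model based on density) continuum model of acetonitrile at B3LYP-D3(BJ)/def2-SVP, in electronic energy, moves the barrier, counted from the reactant at its lowest located minimum, by 0.4 kcal/mol, which counts as about the same. Going from the gas phase to a conductor-like polarizable continuum model of toluene at B3LYP-D3(BJ)/def2-SVP, in electronic energy, moves the barrier, counted from the reactant at its lowest located minimum, by 0.3 kcal/mol, which counts as about the same. Again with the second model, going from the gas phase to the SMD (solvation model based on density) continuum model of toluene at B3LYP-D3(BJ)/def2-SVP, in electronic energy, moves the barrier, counted from the reactant at its lowest located minimum, by 0.4 kcal/mol, which counts as about the same.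

What remains is where the step leads, with the open chain measured against the ring. The step has a -8.0 kcal/mol reaction energy in electronic energy between the minima at the two ends of the path at B3LYP-D3(BJ)/def2-SVP in the gas phase. The step has a -2.0 kcal/mol reaction energy in electronic energy between the minima at the two ends of the path at ωB97M-V/def2-TZVP//B3LYP-D3(BJ)/def2-SVP in the gas phase.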